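In `O=[C:5]1[CH2:4][C@H:2](c2ccoc2)[O:6]1>>O=[C:5]=[CH2:4].c1cc([CH:2]=[O:6])co1`, the bonds that have to be broken are C4-C2 and O6-C5, and the bonds that have to be made up to double bonds are C4-C5 and C2-O6. The step drawn here, read from left to right, is a [2+2] cycloreversion of a beta-lactone to a ketene and a carbonyl compound. The reactant `O=[C:5]1[CH2:4][C@H:2](c2ccoc2)[O:6]1` holds a four-membered ring of C5, C4, C2 and O6, closed by the ester linkage between C5 and O6. C5 is the carbonyl carbon of the lactone: it bears an exocyclic oxygen through a double bond, and its ring neighbours are C4 and O6. C4 is a methylene carbon with two hydrogens, bonded to C5 and C2. C2 bears one hydrogen and a furan ring, and it is the one stereocentre of the reactant, drawn with a defined configuration. The furan ring is attached through a ring carbon one atom removed from the furan oxygen. O6 links C2 and C5 and bears nothing else. C4-C2 breaks, and so does O6-C5, so the four-membered ring opens into two molecules. C4-C5 rises to a double bond and gives the ketene `[CH2:4]=[C:5]=O`, in which C5 has two double bonds, one to C4 and one to its exocyclic oxygen, and C4 bears its two hydrogens. C2-O6 rises to a double bond and gives the aldehyde `[O:6]=[CH:2]c1ccoc1`, in which C2 bears the hydrogen, the furan ring and O6 as carbonyl oxygen, and is a stereocentre no longer. The furan ring is drawn alike on both sides. Geometries from B3LYP-D3(BJ)/def2-SVP; on them electronic energies in the gas phase, barriers from the reactant at its lowest located minimum. This step's barrier reads 51.9 kcal/mol at M06-2X/def2-TZVP and 52.9 kcal/mol at ωB97M-V/def2-TZVP, a move by +1.0 kcal/mol. Its class, 161 steps computed alike, has a median of +0.7 kcal/mol for that change, with eight of ten from +0.1 kcal/mol to +1.6 kcal/mol: this step lies inside that span. The barrier at M06-2X/def2-TZVP with the class's median added came within 0.9 kcal/mol of the barrier at ωB97M-V/def2-TZVP in eight of ten or more of these steps: allow for as much on a next step of the class. Held against this step: the sum, 52.6 kcal/mol, lies 0.3 kcal/mol from the barrier at ωB97M-V/def2-TZVP, 52.9 kcal/mol: inside the allowance.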